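At the reactant end of the path two separate molecules lie side by side. One is `[CH2-][N+]#CC`, written with labels as `C[C:8]#[N+:6][CH2-:2]`: a chain of three reacting atoms in which the methylene carbon C2 carries a formal negative charge, the nitrogen N6 a formal positive charge, and the carbon C8 is triply bonded to N6 and bears a methyl group. The other is `C=CSC`, with labels `CS[CH:5]=[CH2:9]`: a carbon-carbon double bond whose carbon C5 bears the methylthio group and whose carbon C9 is an unsubstituted methylene end. The product `CS[C@@H:5]1[CH2:2][N:6]=[C:8](C)[CH2:9]1` is a five-membered ring. In it C8 is joined to C9 and C2 is joined to C5, so the ring is made of C5, C2, N6, C8 and C9. Reading the drawings against each other gives the list of changes. C8-C9 forms and C2-C5 forms. C9-C5 drops to a single bond. The triple bond between C8 and N6 is drawn as a double bond in the ring, and both formal charges are gone. The methyl group stays on C8 and the methylthio group stays on C5, which is a stereocentre in the ring.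

The drawings leave several things open. How high is the top of the path? Where in the course of the bond changes does it lie? How long are the two new bonds there, and what bond order has each of them? Do the two new bonds change side by side, or does one of them take the lead?

Two conventions are needed to follow the path. For the energies, energies are given in electronic energy at B3LYP-D3(BJ)/def2-SVP in the gas phase, unless something else is named, and a barrier is counted from the complex of the two partners. For the bonds, the bond orders are of Wiberg's kind, in the IAO basis.

The place to look at after the reactant end is the highest point of the path, and in particular the two gaps that must close, the one between the methyl-bearing carbon and the methylene end of the alkene, and the one between the charged methylene carbon and the sulfur-bearing carbon. In the calculation, 41% into the stretch of the path in which the bonds change, the electronic energy at B3LYP-D3(BJ)/def2-SVP in the gas phase stands at 10.8 kcal/mol above the complex of the two partners; C8-C9 is 2.34 Å long (bond order 0.27), C2-C5 is 2.52 Å long (0.25). As for its position, the transition state lies at 41% of the stretch of the path in which the bonds change. The climb to this point comes out as a 10.8 kcal/mol barrier in electronic energy above the complex of the two partners at B3LYP-D3(BJ)/def2-SVP in the gas phase. An energy evaluated on the same geometries with a second functional yields a 12.5 kcal/mol barrier in electronic energy above the complex of the two partners at ωB97M-V/def2-TZVP//B3LYP-D3(BJ)/def2-SVP in the gas phase.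

The question of sequence concerns the whole path and not the top alone. For the two ring-closing bonds the computed bond orders show that along the path C8-C9 and C2-C5 change together.

What remains is the product end, where the five atoms are about to become the ring as drawn. The things to read there are again the two carbon-carbon distances, their bond orders, and the energy relative to the starting complex. Close to the end of the bond changes, 98% into the stretch of the path in which the bonds change, the electronic energy at B3LYP-D3(BJ)/def2-SVP in the gas phase stands at 47.2 kcal/mol below the complex of the two partners; C8-C9 is 1.69 Å long (bond order 0.93), C2-C5 is 1.72 Å long (0.92).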